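`C[C@H:5]1[CH:8]=[C:2](C=O)[CH2:4][C:1]1=[O:6]>>C/[CH:5]=[CH:8]/[C:2](C=O)=[CH2:4].[C-:1]#[O+:6]`

`CC(C)C[C:2]1=[CH:8][C@@H:5](C)[C:1](=[O:6])[CH2:4]1>>CC(C)C[C:2](/[CH:8]=[CH:5]/C)=[CH2:4].[C-:1]#[O+:6]`

The two reactions drawn here belong to one class: read from left to right, each is a cheletropic loss of carbon monoxide from a cyclic ketone to a diene.

The ring is the same in the formyl member and the isobutyl member: each starting molecule is a five-membered cyclic ketone with one carbon-carbon double bond in the ring and a methyl group on a ring carbon. C1 is the carbonyl carbon, double-bonded to O6 and flanked by C5 and C4. C5 carries the methyl group and one hydrogen, is a stereocentre, and is joined to C8. C4 is a methylene carbon joined to C2, and the ring double bond is C8-C2. The two bonds that break are C5-C1 and C4-C1, and none forms. C1 and O6 leave as carbon monoxide, and C1-O6 rises to a triple bond. In the open chain that remains, C5-C8 rises to a double bond, C2-C4 rises to a double bond, and C8-C2 drops to a single bond. The one group that changes sits on C2: a formyl group in the formyl member, an isobutyl group in the isobutyl member. No bond of C2 breaks; it is the neighbour of C4, whose bond to C1 breaks. The products are carbon monoxide and an open-chain diene with the methyl group on C5, a methylene end at C4, and the formyl or isobutyl group on C2.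

No structure is optimised anew for the other kind of energy: geometries and harmonic frequencies are those of B3LYP-D3(BJ)/def2-SVP; a gap is called only where it is larger than 1.0 kcal/mol; either member's barrier starts from the reactant at its lowest located minimum; all barriers here come from one level, B3LYP-D3(BJ)/def2-SVP, in the gas phase; 298.15 K and 1 atm, ideal gas, are the conditions of the free energies.

The barriers in electronic energy are 49.6 kcal/mol for the formyl member and 52.5 kcal/mol for the isobutyl member: the two lie 2.9 kcal/mol apart, and the formyl member has the lower barrier.

In free energy the barrier is 46.1 kcal/mol for the formyl member and 49.1 kcal/mol for the isobutyl member; the formyl member's is the lower by 3.0 kcal/mol.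

Going from electronic energy to free energy, the barrier of the formyl member moves by -3.5 kcal/mol, that of the isobutyl member by -3.4 kcal/mol; the gap between the two, counted as the isobutyl member's barrier less the formyl member's, changes from +2.9 kcal/mol to +3.0 kcal/mol, by 0.1 kcal/mol.

Among 320 counted pairs that 264 reactions of the class form, the median size of a barrier's move is 3.0 kcal/mol, that of a gap's move 0.3 kcal/mol; 0.8 kcal/mol or less is the move of eight gaps in ten; the order that is called in electronic energy, in 131 pairs, stands in free energy in 111, is turned round in none and is too close to call in 20; the count takes in this pair too.

With a further pair of the class in view, take the gap in electronic energy as the estimate of the gap in free energy, usually to within 0.8 kcal/mol; the barriers themselves move at least twice as far: 3.0 kcal/mol in the median against 0.3 kcal/mol; the 0.8 kcal/mol comes from the spread of the gaps' moves and says nothing of the error of the harmonic treatment.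

This pair's own move of the gap, 0.1 kcal/mol, lies within the 0.8 kcal/mol that covers eight cases of ten; the order of the two holds, with the formyl member the lower in electronic energy as in free energy.

How often such an estimate holds was counted on some computed cases of the class; for further cases it may hold less often.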